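In `C[C:8](=O)[N:4](C)N[C:1](C)=[CH2:5]>>C[C:8](=O)[CH2:5][C@:1]1(C)N[N:4]1C`, which bonds have to be made and broken, and how far apart do two kinds of calculation put the barrier of such a step?

What changes in this step is this: a carbon-carbon bond forms, a carbon-nitrogen bond forms, a carbon-nitrogen bond breaks and a carbon-carbon double bond becomes a single bond; the class of this step holds steps that start from one molecule, taken from two public data sets and computed anew, that share one pattern of such changes with it. The sorting looks at the changing bonds and at which of them share an atom, at nothing beyond in the molecule; the members hold up to 10 non-hydrogen atoms.

C8-C5 and N4-C1 have to be made, N4-C8 has to be broken, and C1-C5 drops to a single bond. In the reactant, an open chain, C8 is the carbonyl carbon of an acetyl group and is attached to N4. N4 also carries a methyl group and is joined to a second nitrogen, which bears one hydrogen and C1. C1 carries a methyl group and is double-bonded to C5, a methylene end. At the saddle point the reacting atoms C8, C5, C1 and N4 form a ring of four atoms. New in the product is a three-membered ring of C1, N4 and the second nitrogen. C1 is now a stereocentre, drawn as one configuration, and bears its methyl group, both ring nitrogens and C5. N4 bears C1, the second nitrogen and its methyl group. C5 is a methylene link from C1 to C8, and C8 is the carbonyl carbon of a ketone, with its oxygen and methyl group.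

On geometries from B3LYP-D3(BJ)/def2-SVP throughout: electronic energies in the gas phase, with barriers from the minimum at the reactant end of the path. At M06-2X/def2-TZVP this step's barrier is 75.2 kcal/mol, at ωB97M-V/def2-TZVP 73.3 kcal/mol: a move by -1.9 kcal/mol. That move has a median of -1.1 kcal/mol in its class (182 steps computed alike) and runs from -2.2 kcal/mol to -0.2 kcal/mol in eight of ten: this step lies inside that span. For a next step of this class computed alike, add the class's median to its barrier at M06-2X/def2-TZVP and allow 1.1 kcal/mol either way for the barrier at ωB97M-V/def2-TZVP: the sum lay that near in eight of ten or more of the steps counted. Taken as it is, this step's barrier at M06-2X/def2-TZVP misses the one at ωB97M-V/def2-TZVP by 1.9 kcal/mol; the class's median added gives a sum of 74.1 kcal/mol, 0.8 kcal/mol away: within the allowance. This step belongs to the 182 steps counted.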